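How high is the barrier when the aryl ring on this triazole swings through the plane of the triazole? Take a look at the molecule: `[c:8]1([c:3](ccc[cH:7]1)-[c:1]1[cH:10]cccc1)-[n:4]1[c:5](nn[c:2]1[CH3:11])-[c:6]1ccc(-c2ccccc2)cc1`. Energies and structures stem from the neural network potential OrbMol v2. At its centre sits a triazole ring, with its ring nitrogen N4 bonded to C8 of a benzene ring, and that single bond, N4-C8, is the axis we care about. What happens here is a biaryl-type turn through the plane. Of the four atoms beside the axis, C5 bears an aryl ring, C2 bears a methyl group, C7 bears a hydrogen and C3 bears an aryl ring. The aryl ring on C5 is itself a biphenyl unit, attached through C6, and the aryl ring on C3 is a phenyl ring, attached through C1. Going through the plane brings C2 past C7 and C5 past C3. A second flat form, C2 beside C3, was left out. The drawing leaves several things open. How far do the two rings come toward one plane on the way over? Which atoms meet on each edge, and how near do they get? Does the axis itself stretch or bend? Do the neighbouring aryl bonds stay still, or do they join in? And how do the two ends of the path compare in energy? First the rings. The angle between the two ring planes goes from about 65° in the form it leaves to 18° in the transition structure and to about 65° in the form it reaches. The torsion angle C2-N4-C8-C3 measures 167° at the saddle point. Now the edges. On the edge where C2 faces C7, the closest contact at the transition state is H11···H7 at 1.94 Å. Where C5 passes C3, the nearest approach is C6···C1 at 2.99 Å. Then the axis. At the saddle point N4-C8 is 1.45 Å; it is 1.43 Å in the form it leaves and 1.43 Å in the form it reaches. The angle C2-N4-C8 reads 124° in the transition state, against 126° in the form it leaves and 126° in the form it reaches. The potential imitates ωB97M-V with def2-TZVPD. A turn about C5-C6 comes with the motion, and C3-C1 turns as well on the way. Gas-phase electronic energy is meant, counted from the first minimum. Over the top, the molecule meets a 32.4 kcal/mol barrier. The path started from a single initial conformer. End minus start is 0.1 kcal/mol, too little to call one the lower.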